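How far along its path does the saddle point of this step lie, and where does that place it among the steps of its class?

In `CC(C)C[C@H:9]1[CH2:2][C@@H:5]2[CH:7]=[CH:6][C@H:3]1[CH:4]=[CH:1]2>>CC(C)C[CH:9]=[CH2:2].[cH:5]1[cH:7][cH:6][cH:3][cH:4][cH:1]1`, an isobutyl group sits on C9, which also carries one hydrogen, while its neighbour C2 is a methylene carbon with two hydrogens and no group. The isobutyl group is the one substituent on the bicyclic skeleton: a methylene carbon joined to C9, then a methine carbon carrying two methyl groups. C3 and C5 are the bridgehead carbons, each with one hydrogen. C3 is bonded to C9, C6 and C4, and C5 is bonded to C2, C7 and C1. The double bonds of the reactant are C7-C6 and C4-C1, and their four carbons carry one hydrogen each and no group.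

The step drawn here, read from left to right, is a retro-Diels-Alder loss of an alkene from a bicyclooctadiene to an arene.

Three bridges link C3 and C5 in the reactant: C6 with C7, C4 with C1, and C9 with C2. The carbons C5, C7, C6, C3, C4 and C1 make up a six-membered ring of the reactant, and this ring becomes benzene, `[cH:5]1[cH:7][cH:6][cH:3][cH:4][cH:1]1`. Two bonds break, C5-C2 and C3-C9. Each joins a bridgehead to a carbon of the saturated bridge: C5-C2 reaches the methylene carbon, and C3-C9 reaches the carbon with the isobutyl group. No bond forms between atoms that were apart in the reactant. The saturated bridge departs with its isobutyl group as the alkene `[CH2:2]=[CH:9]CC(C)C`, in which C9-C2 rises to a double bond. Inside the ring, C5-C7, C5-C1, C6-C3 and C3-C4 gain double-bond character, and C7-C6 and C4-C1 become ring bonds of benzene, where all six are drawn alike. No hydrogen moves: C9 keeps its one, C2 its two, and each ring carbon its one. Of the twelve carbons of the reactant, six end up in each product. Three stereocentres are drawn in the reactant, at C9, C3 and C5, and neither product has one.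

How far a bond has come means the share that it has made of its change in Wiberg bond order between the path's two ends; energies are electronic, at B3LYP-D3(BJ)/def2-SVP, in the gas phase, counted from the minimum at the reactant end of the path. 27.1 kcal/mol is the barrier, -11.1 kcal/mol the reaction energy. The saddle point in numbers: C5-C2 2.06 Å (bond order 0.51) and C3-C9 2.13 Å (bond order 0.46). At the saddle point the two breaking bonds have come 49% of their way on the mean; its class, 43 steps computed alike, has a median of 50%, with eight of ten from 49% to 50%: this step lies at the lower edge of that span, within a point of its end. Halved at the median of their reaction energies, -10.3 kcal/mol, these steps show a median of 49% at the saddle points of the more downhill half and of 50% in the other half: within a point of each other: in this class the two halves do not part; this step is of the more downhill half. Its class beside two others computed alike, in the order of their median reaction energies; each gives that median and the median of how far the bonds have come at the saddle points: 46 steps of the kind a 1,3-dipolar cycloaddition of a nitrile ylide to an alkyne: -91.5 kcal/mol, 16%; this step's own class, 43 steps: -10.3 kcal/mol, 50%; 67 steps of the kind a [1,7]-sigmatropic hydrogen shift: -3.7 kcal/mol, 49%. Eight of ten or more of the steps of this step's class keep within one point of its median; allow for as much on a next step of the class.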